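We start from what is drawn: `C[N-:6][N+:8]#[C:2]C(C)(C)C` carries a tert-butyl group on C2 and a methyl group on N6, and its partner `[CH2:1]=[CH:3]C` carries a methyl group on C3 and only hydrogens on C1. The reaction as drawn is `CC(C)(C)[C:2]#[N+:8][N-:6]C.C[CH:3]=[CH2:1]>>CC(C)(C)[C:2]1=[N:8][N:6](C)[C@@H:3](C)[CH2:1]1`. The two bonds that form are C2-C1 and N6-C3, and a ring of five atoms closes.

Now we make one change in the structure. The methyl group on C3 gives way to a nitro group, and the partner becomes `[CH2:1]=[CH:3][N+](=O)[O-]`. C3 is itself a reacting atom, with N6 as its new neighbour, and the group stands directly on it. The methylene end C1 carries no group in either member. Both members keep the tert-butyl group on C2 and the methyl group on N6.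

The forecaster reasoned that the filled orbital of the dipole would meet the empty orbital of the alkene. It reasoned that a nitro group would pull that empty orbital down and would put its largest coefficient on C1, the atom bound for C2. A methyl group was thought to push that orbital slightly up. The forecaster thought the nitro group would also take up charge developing on C3. The forecaster expected the nitro member to have the lower barrier, and it guessed a figure for the gap between the two.

What follows is electronic energy at ωB97M-V/def2-TZVP on geometries from B3LYP-D3(BJ)/def2-SVP in the gas phase, with each barrier counted from the separated molecules, wherever nothing else is named. On the ordering of the two members, the blind forecast that the nitro member would have the lower barrier holds: the barrier in electronic energy above the separated molecules at ωB97M-V/def2-TZVP//B3LYP-D3(BJ)/def2-SVP in the gas phase for the methyl member, 5.4 kcal/mol, is higher than that for the nitro member, -3.2 kcal/mol. The blind forecast of 7.0 kcal/mol for the gap by which the nitro member would lie below the other, both barriers taken in electronic energy above the separated molecules at ωB97M-V/def2-TZVP//B3LYP-D3(BJ)/def2-SVP in the gas phase, came out 1.6 kcal/mol too small, which counts as a hit. For the one change on C3, the barrier in electronic energy above the separated molecules at ωB97M-V/def2-TZVP//B3LYP-D3(BJ)/def2-SVP in the gas phase of the nitro member lies 8.6 kcal/mol below that of the methyl member.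

Now we go to the saddle points themselves, one bond at a time. The bond orders are of Wiberg's kind, in the IAO basis, at B3LYP-D3(BJ)/def2-SVP. The transition state is early in both members. The new group stands on C3. The next bond to ask about is N6-C3. N6-C3 at the transition state of the nitro member, 2.51 Å, is longer than that bond at the transition state of the methyl member, 2.43 Å. We move across to the other forming bond, C2-C1, and then to the mean progress of the pair. The two members are about the same in the C2-C1 distance and the mean share of their change in bond order that the two forming bonds have made, all at the transition state.

How evenly do the two forming bonds change in each member? The synchronicity at the transition state of the nitro member, 0.72, is smaller than that at the transition state of the methyl member, 0.92. For the methyl member on its own, at the transition state of the methyl member, C2-C1 and N6-C3 are about equally far along.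

Where does each step end, once the ring of the product has closed? The reaction energy in electronic energy between the separate, relaxed molecules of the two sides at ωB97M-V/def2-TZVP//B3LYP-D3(BJ)/def2-SVP in the gas phase for the nitro member, -74.9 kcal/mol, is lower than that for the methyl member, -71.9 kcal/mol.

Does the N6-C3 distance at the transition state go along with the barrier in this pair?

In this pair the lower barrier in electronic energy above the separated molecules at ωB97M-V/def2-TZVP//B3LYP-D3(BJ)/def2-SVP in the gas phase goes with the longer N6-C3 distance at the transition state.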